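The forecaster had before it two drawn structures, the list of bonds that change, and the shape asked about. It had no energy, no length and no bond order from any calculation.

What do the drawings show? The reactant is `c1ccc([C@@H:5]([O:3][CH:9]=[CH2:8])[CH:6]=[CH2:7])nc1`. C5 carries three things: the pyridine ring, the oxygen O3 and the vinyl group made of C6 and C7. O3 is in turn joined to C9, which is doubly bonded to C8. The product is `c1ccc(/[CH:5]=[CH:6]\[CH2:7][CH2:8][CH:9]=[O:3])nc1`, an aldehyde whose chain ends in a double bond next to the pyridine ring. On the way, C8-C7 forms and O3-C5 breaks. C9-O3 rises to a double bond, as does C5-C6. C8-C9 drops to a single bond, and so does C6-C7. The six reacting atoms close a ring of six at the transition state, and the path in question has it as a boat.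

How high did the forecaster place the barrier? It reasoned that the boat sets the two three-atom fragments eclipsed, and that this would cost energy against a staggered arrangement. The forecaster thought that the pyridine ring on C5 could spread out the character developing there as the bond to oxygen lengthens. That should bring the barrier down again, and the forecaster judged that it would offset part of the cost of the boat.

What lengths did it picture? The forecaster argued that the same help at C5 should let bond breaking run ahead of bond making. The oxygen-carbon bond was expected to be clearly stretched at the saddle point, and the new carbon-carbon bond was expected to be longer still.

Where on the path did it put the saddle point? The forecaster concluded that the transition state would be central, since it thought both bonds would be changed to comparable fractional extents.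

Now the optimised geometry, beginning with the bond that breaks. The path sets out with O3-C5 at 1.43 Å at the reactant end of the path, and the saddle point has O3-C5 at 2.00 Å at the transition state. For this distance, the forecast of 2.05 Å for O3-C5 came out 0.05 Å too long, which counts as a hit.

The bond that forms is the next question. In the optimised saddle point one finds C8-C7 at 2.58 Å, and the path closes with C8-C7 at 1.54 Å at the product end of the path. The blind forecast of 2.30 Å for C8-C7 at the transition state came out 0.28 Å too short.

How is the saddle point characterised as such? It has a single imaginary frequency of 339i cm-1. Within that motion, O3-C5 makes up 58% of the stretching of the two forming and breaking bonds in the imaginary mode, and C8-C7 makes up 42% of the stretching of the two forming and breaking bonds in the imaginary mode.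

How far have the bonds come? A convention is needed here: the bond orders are of Wiberg's kind, in the IAO basis and the charges are IAO charges, at B3LYP-D3(BJ)/def2-SVP. The saddle point carries an O3-C5 bond order of 0.37 at the transition state and a C8-C7 bond order of 0.22. Expressed as progress, O3-C5 has made 60% of its change in bond order, while C8-C7 has made 22% of its change in bond order. These fractions lie further apart than the comparable extents that the forecaster expected. Across the pair, the two forming and breaking bonds have made 41% of their change in bond order on average. On the position along the path, the blind forecast that the transition state would be central holds: the saddle point is central.

What of the four bonds that only change their order? The calculation finds a C9-O3 bond order of 1.38 at the transition state and a C5-C6 bond order of 1.32. Beside them stand a C8-C9 bond order of 1.57 and a C6-C7 bond order of 1.62.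

Does the oxygen change its charge on the way up? The computed values are O3 with a charge of -0.34 e at the reactant end of the path and O3 with a charge of -0.44 e at the transition state. For the carbon it leaves, they are C5 with a charge of 0.07 e at the reactant end of the path and C5 with a charge of 0.00 e at the transition state.

The energies remain, and they need their convention too: barriers are counted from the reactant at its lowest located minimum; unless something else is named they are given in electronic energy, in the gas phase, at B3LYP-D3(BJ)/def2-TZVP//B3LYP-D3(BJ)/def2-SVP. The step as a whole has a reaction energy in electronic energy between the separate, relaxed molecules of the two sides at B3LYP-D3(BJ)/def2-TZVP//B3LYP-D3(BJ)/def2-SVP in the gas phase that comes to -20.1 kcal/mol.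

How does the choice of functional bear on the height of the saddle point? On fixed geometries, keeping the structures of the saddle point and of the minima on both sides as B3LYP-D3(BJ)/def2-SVP gave them, the barrier in electronic energy above the reactant at its lowest located minimum in the gas phase is 28.6 kcal/mol at B3LYP-D3(BJ)/def2-SVP, 38.2 kcal/mol at M06-2X/6-311+G(d,p), 35.5 kcal/mol at ωB97X-D/6-311+G(d,p), 37.4 kcal/mol at ωB97X-D/def2-SVP and 27.5 kcal/mol at B3LYP-D3(BJ)/def2-TZVP.

The height that the forecaster was asked about comes now. The climb to the boat is a barrier in electronic energy above the reactant at its lowest located minimum at B3LYP-D3(BJ)/def2-TZVP//B3LYP-D3(BJ)/def2-SVP in the gas phase that comes to 27.5 kcal/mol. Against that value, the blind forecast of 30.0 kcal/mol for the barrier in electronic energy above the reactant at its lowest located minimum at B3LYP-D3(BJ)/def2-TZVP//B3LYP-D3(BJ)/def2-SVP in the gas phase came out 2.5 kcal/mol too high.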